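The bonds to be made in `Clc1ccccc1[N:9]=[N+:3]=[N-:7].C[C:8](C)=[CH:2]CC#N>>C[C:8]1(C)[N:9](c2ccccc2Cl)[N:3]=[N:7][C@H:2]1CC#N` are N9-C8 and N7-C2. Nothing in the drawing is severed outright. C8-C2 drops to a single bond, and N9-N3 drops to a single bond as well. N9 carries the chlorophenyl ring, C8 carries two methyl groups, and C2 carries one hydrogen and a methylene group that bears the cyano group. N3 stands between N9 and N7 and takes part in neither new bond. The end nitrogens of the azide each take one alkene carbon: N9 goes to the carbon with the two methyl groups, N7 to the carbon with the hydrogen. The step drawn here, read from left to right, is a 1,3-dipolar cycloaddition of an azide to an alkene. At the saddle point the reacting atoms N9, N3, N7, C2 and C8 form a ring of five atoms.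

The saddle point and the minima on both sides were optimised at B3LYP-D3(BJ)/def2-SVP. Energies at PBE0-D3(BJ)/def2-SVP and ωB97X-D/6-311+G(d,p) are single points on those structures. How high is the barrier to closing this ring? What does a change of level do to that number, with the structures held fixed? Here the level is B3LYP-D3(BJ)/def2-SVP in the gas phase, energies are told in electronic energy and a barrier is measured from the separated molecules, save where something else is named.

Another functional on the same basis set comes next. Set against B3LYP-D3(BJ)/def2-SVP, PBE0-D3(BJ)/def2-SVP//B3LYP-D3(BJ)/def2-SVP moves the barrier, counted from the separated molecules, by 0.6 kcal/mol: the two values count as about the same; both barriers are in electronic energy in the gas phase. The remaining level changes functional and basis set at once. Set against B3LYP-D3(BJ)/def2-SVP, ωB97X-D/6-311+G(d,p)//B3LYP-D3(BJ)/def2-SVP raises the barrier, counted from the separated molecules, by 4.5 kcal/mol; both barriers are in electronic energy in the gas phase. As for the barriers themselves, one set of structures, the saddle point and the minima on both sides as optimised at B3LYP-D3(BJ)/def2-SVP, gives a barrier in electronic energy above the separated molecules in the gas phase of 9.9 kcal/mol at B3LYP-D3(BJ)/def2-SVP, 10.5 kcal/mol at PBE0-D3(BJ)/def2-SVP and 14.4 kcal/mol at ωB97X-D/6-311+G(d,p).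

The other open question concerns the two ends of the path, the azide and the alkene on one side and the product on the other. For the drawn step the calculation yields a reaction energy that comes to -27.8 kcal/mol between the separate, relaxed molecules of the two sides, in electronic energy at B3LYP-D3(BJ)/def2-SVP in the gas phase. The first single point gives a reaction energy that comes to -34.6 kcal/mol between the separate, relaxed molecules of the two sides, in electronic energy at PBE0-D3(BJ)/def2-SVP//B3LYP-D3(BJ)/def2-SVP in the gas phase. The second single point ends on a reaction energy that comes to -34.4 kcal/mol between the separate, relaxed molecules of the two sides, in electronic energy at ωB97X-D/6-311+G(d,p)//B3LYP-D3(BJ)/def2-SVP in the gas phase.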